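At the reactant end of the path, before any bond has started to change, the molecule is an open chain of six carbon atoms with a ketene group at one terminus and a methylene end at the other. The reaction as drawn is `O=[C:9]=[CH:7]/[CH:5]=[C:6](/c1ccc(C(F)(F)F)cc1)[CH:1]=[CH2:8]>>O=[C:9]1[CH2:8][CH:1]=[C:6](c2ccc(C(F)(F)F)cc2)[CH:5]=[CH:7]1`. As drawn, from left to right, this step is a six-electron ring closure of a dienylketene to a cyclohexa-2,4-dienone.

In the reactant, `O=[C:9]=[CH:7]/[CH:5]=[C:6](/c1ccc(C(F)(F)F)cc1)[CH:1]=[CH2:8]`, C9 carries the oxygen atom and is doubly bonded to C7 as well, and these two double bonds make up the ketene group. C7 bears one hydrogen and is singly bonded to C5. C5 bears one hydrogen and is doubly bonded to C6. C6 is the branching point of the chain: it bears a phenyl ring with a trifluoromethyl group para to the point of attachment, and it is singly bonded to C1. C1 bears one hydrogen and is doubly bonded to C8, and C8 is the methylene end with its two hydrogens. C1 lies between C6 and C8, while C5 and C7 lie between C6 and C9.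

The two ends of the carbon chain are C9 and C8, and the step joins them: the new bond C9-C8 forms. No bond breaks as drawn, and the other five changes are changes of order. Along the chain, C9-C7 drops to a single bond, C7-C5 rises to a double bond, C5-C6 drops to a single bond, C6-C1 rises to a double bond and C1-C8 drops to a single bond. The product, `O=[C:9]1[CH:7]=[CH:5][C:6](c2ccc(C(F)(F)F)cc2)=[CH:1][CH2:8]1`, holds a six-membered ring of carbon atoms. In it C9 is a carbonyl carbon flanked by C7 and C8, and C8 is a ring methylene. The double bonds of the ring run between C7 and C5 and between C6 and C1, and the phenyl ring with its trifluoromethyl group stays on C6. Every hydrogen remains on the carbon that bore it in the reactant, and the carbon-oxygen double bond is present at both ends of the step.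

At B3LYP-D3(BJ)/def2-SVP in the gas phase: electronic energies, counted from the minimum at the reactant end of the path; a bond's progress is the share made of its change in Wiberg bond order between the path's two ends. The barrier comes to 6.9 kcal/mol, the reaction energy to -27.8 kcal/mol. The saddle point has C9-C8 at 2.19 Å (bond order 0.28). The 94 steps of its class, computed alike, have a median of 28% for how far the forming bond has come at the saddle point, and eight of ten lie between 25% and 29%; here it is 28%: this step lies at that median. These steps split at their median reaction energy, -28.2 kcal/mol: the more downhill half has its saddle points at a median of 27%, the other half at 28%: within a point of each other: in this class the two halves do not part; this step is of the less downhill half. Three classes computed alike, in the order of their median reaction energies, each with that median and with the median of how far the bonds have come at its saddle points: a 1,3-dipolar cycloaddition of a nitrile imine to an alkene, 273 steps: -56.0 kcal/mol, 23%; this step's class, 94 steps: -28.2 kcal/mol, 28%; a retro-hetero-Diels-Alder loss of carbon dioxide from a 3,6-dihydro-2-pyranone to a diene, 409 steps: -0.4 kcal/mol, 53%. A next step of this step's class has 3 points to allow for around the class's median: eight of ten or more of its steps keep within that.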